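In `[H]/[N:7]=[C:6](/C)N.N/[N:8]=[CH:2]/N>>C[C:6]1(N)[NH:7][CH:2](N)[N:8]1N`, a methyl group and an amino group sit on C6, and N7, joined to C6 by a double bond, bears one hydrogen. In the partner molecule, C2 bears one hydrogen and an amino group, and N8, joined to C2 by a double bond, carries an amino group of its own, which places a nitrogen-nitrogen single bond directly at a reacting atom. The step at issue joins these two molecules through their carbon-nitrogen double bonds, and neither molecule bears a formal charge. What is called its class here: steps of two public data sets, computed anew, whose bonds form, break and change in order between the same elements and in the same pattern as this one's. Two bonds form between the molecules, C6-N8 and N7-C2: the carbon of each double bond takes the nitrogen of the other molecule's double bond as a new partner. In the same step, C6-N7 drops to a single bond and C2-N8 drops to a single bond. At the transition state, the reacting atoms form a ring of four atoms, running C6, N7, C2, N8. The three amino groups, the methyl group and the hydrogens on N7 and C2 stay on the atoms that bear them as drawn, and no bond to any of them stands among the bonds that change. The product, `C[C:6]1(N)[NH:7][CH:2](N)[N:8]1N`, holds what is new: a saturated four-membered ring of alternating carbon and nitrogen atoms. In that ring, C6 bears the methyl and amino groups beside two ring nitrogens, N7 keeps one hydrogen, C2 bears one hydrogen and an amino group beside the same two ring nitrogens, and N8 bears its amino group. The geometries come from B3LYP-D3(BJ)/def2-SVP; the barriers, electronic energies in the gas phase, count from the separated molecules. -1.6 kcal/mol: by so much this step's barrier moves from M06-2X/def2-TZVP, 45.6 kcal/mol, to ωB97M-V/def2-TZVP, 44.0 kcal/mol. The 31 steps of its class computed alike show -1.2 kcal/mol in the median for that change, eight of ten between -1.6 kcal/mol and -0.9 kcal/mol: this step lies at the lower edge of that span. For a next step of this class computed alike: add the class's median to the barrier at M06-2X/def2-TZVP and allow for 0.4 kcal/mol: in eight of ten or more of these steps the sum lay that near the barrier at ωB97M-V/def2-TZVP. For this step too the sum came within the allowance: 44.4 kcal/mol, 0.4 kcal/mol from its barrier at ωB97M-V/def2-TZVP; without the median added the miss is 1.6 kcal/mol; this step is one of the 31 steps counted.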